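Which bonds have to be made and broken in `[CH3:4][OH:6].C/[CH:3]=[N:2]/C>>[CH2:4]=[O:6].C[CH2:3][NH:2]C`?

The step drawn here, read from left to right, is an uncatalysed transfer of two hydrogens from an alcohol to an imine.

Which molecules meet? The alcohol is methanol, `[CH3:4][OH:6]`: beside H4, C4 carries two further hydrogens, and O6 carries H6. The imine is `C/[CH:3]=[N:2]/C`: C3 carries a methyl group and one hydrogen, and N2 carries a methyl group.

Where does each hydrogen go? H4 passes from C4 to C3: H4-C4 breaks and H4-C3 forms. H6 passes from O6 to N2: O6-H6 breaks and H6-N2 forms.

What becomes of the bond between the heavy atoms in each molecule? C4-O6 rises to a double bond in formaldehyde, `[CH2:4]=[O:6]`. C3-N2 drops to a single bond in the amine `C[CH2:3][NH:2]C`, with the former H4 on C3 and the former H6 on N2.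

Barriers are heights above the separated molecules; the geometries are those optimised in the gas phase, and a solvent model enters by single-point energies on them; all barriers rest on electronic energies from B3LYP-D3(BJ)/def2-SVP.

The barrier of this step is 19.9 kcal/mol in the gas phase, 20.9 kcal/mol in a conductor-like polarizable continuum model of acetonitrile: a change of +1.0 kcal/mol.

In the class as counted, 167 steps, a median shift of +1.3 kcal/mol is found, and a span of +0.6 kcal/mol to +1.9 kcal/mol for eight of ten; this step belongs to those counted and lies within that span.

Turning to a further step of this class, the barrier in the conductor-like model of acetonitrile is estimated as the one in the gas phase plus 1.3 kcal/mol; the margin that goes with the estimate is 0.7 kcal/mol, the farthest that the span runs from its median; no error of a continuum model is in that margin, only the spread of the shift; the margin of this class is larger than half of its median shift (0.7 kcal/mol against 1.3 kcal/mol): in eight of ten counted steps the barrier shifts the same way, by +0.6 kcal/mol at one end and +1.9 kcal/mol at the other.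

For the step at hand, 19.9 kcal/mol plus 1.3 kcal/mol gives 21.2 kcal/mol; computed in the conductor-like model of acetonitrile, the barrier is 20.9 kcal/mol, and that leaves 0.3 kcal/mol, inside the margin; with nothing added the gap would be 1.0 kcal/mol. On the same geometries the more reliable ωB97M-V/def2-TZVP gives this step a gas-phase barrier of 30.3 kcal/mol.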